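`CC(C)(C)[C@@H:8]1[CH:5]=[CH:9][CH2:3][CH:7]=[CH:1]1`

A tert-butyl group sits on C8, one of the two reacting ring carbons in `CC(C)(C)[C@@H:8]1[CH:5]=[CH:9][CH2:3][CH:7]=[CH:1]1>>CC(C)(C)[c:8]1[cH:5][cH:9][cH:3][cH:7][cH:1]1.[H][H]`. The step drawn here, read from left to right, is a loss of dihydrogen from a cyclohexa-1,4-diene to an arene. The reactant `CC(C)(C)[CH:8]1[CH:5]=[CH:9][CH2:3][CH:7]=[CH:1]1` is a ring of six carbons with two carbon-carbon double bonds, C5-C9 and C7-C1. C8 is a saturated ring carbon: besides its two ring neighbours, C5 and C1, it bears the tert-butyl group and the single hydrogen H8. C3, the other saturated ring carbon, stands opposite C8 across the ring; its ring neighbours are C9 and C7, and it bears two hydrogens, H3 and one that carries no label. C3 has no substituent other than these hydrogens. Each of the four remaining ring carbons, C5, C9, C7 and C1, carries one hydrogen and belongs to one of the double bonds, and none of them loses or gains an atom in the step. The tert-butyl group stays on C8, and its carbons take no part in the bond changes. Between the named atoms, one bond forms and two bonds break. H8-H3 forms, which joins the hydrogen of C8 to a hydrogen of C3 and gives dihydrogen, `[H][H]`. H8-C8 breaks and C3-H3 breaks in the same step. Within the ring, C8-C5, C8-C1, C9-C3 and C3-C7 gain double-bond character, and C5-C9 and C7-C1 lose double-bond character. The new ring in `CC(C)(C)[c:8]1[cH:5][cH:9][cH:3][cH:7][cH:1]1` is a benzene ring: C8 now bears the tert-butyl group alone, and C3 the one hydrogen that remains to it. Geometries from B3LYP-D3(BJ)/def2-SVP; on them electronic energies in the gas phase, barriers from the reactant at its lowest located minimum. -0.7 kcal/mol: by so much this step's barrier moves from M06-2X/def2-TZVP, 49.2 kcal/mol, to ωB97M-V/def2-TZVP, 48.5 kcal/mol. Of its class 73 steps are computed alike: for them that move has a median of -0.7 kcal/mol, and eight of ten lie between -0.9 kcal/mol and -0.4 kcal/mol: this step lies inside that span. A next step of this class computed alike: its barrier at M06-2X/def2-TZVP plus the class's median, give or take 0.3 kcal/mol, is what to expect at ωB97M-V/def2-TZVP: it held in eight of ten or more of these steps. For this step too the sum came within the allowance: 48.5 kcal/mol, 0.0 kcal/mol from its barrier at ωB97M-V/def2-TZVP.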